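`[BH3-:6][NH3+:5].Fc1cc(F)cc([C:8](C(F)F)=[O:3])c1>>[BH2:6][NH2:5].Fc1cc(F)cc([C@H:8](C(F)F)[OH:3])c1`

`[BH3-:6][NH3+:5].FC(F)[C:8](c1ccccc1Cl)=[O:3]>>[BH2:6][NH2:5].FC(F)[C@H:8](c1ccccc1Cl)[OH:3]`

Taken from left to right as drawn, the one reaction is a transfer of two hydrogens from an amine borane to a carbonyl group and so is the other.

Both reactions start from the same amine borane and end with the same boron-nitrogen compound, and in both a ketone on the left-hand side gives a secondary alcohol on the right-hand side. On the left, the amine borane has B6 joined to N5, with H6 among the hydrogens on B6 and H5 among those on N5; B6 carries the formal minus charge and N5 the formal plus. Beside it stands the ketone, in which C8 is double-bonded to O3 and also carries a difluoromethyl group and a benzene ring. On the right, the boron-nitrogen compound is drawn with two hydrogens on B6, two on N5 and neither atom charged. Beside it stands the alcohol. Two bonds form, H5-O3 and H6-C8. Two bonds break, H5-N5 and B6-H6. C8-O3 drops to a single bond.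

The one group that is changed is the substituted benzene ring: the 3,5-difluorophenyl member has a 3,5-difluorophenyl group, and the 2-chlorophenyl member has a 2-chlorophenyl group. On both sides of each reaction this group is bonded directly to C8, an atom whose bonds change. In the 2-chlorophenyl member the chlorine stands on a ring carbon next to the one joined to C8. In the 3,5-difluorophenyl member each of the two fluorines stands one ring carbon further off.

The four numbers rest on the structures optimised at B3LYP-D3(BJ)/def2-SVP; which member has the lower, that is the more negative, reaction energy is said only for differences above 1.0 kcal/mol; the four reaction energies are electronic energies, computed for the gas phase; for both members the reaction energy is taken between the separate, relaxed molecules of the two sides, right-hand side less left-hand side.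

At B3LYP/def2-SVP the reaction energy of the 3,5-difluorophenyl member is -23.5 kcal/mol and that of the 2-chlorophenyl member -27.3 kcal/mol; the two differ by 3.8 kcal/mol, with the 2-chlorophenyl member the lower.

The 3,5-difluorophenyl member's reaction energy at B3LYP-D3(BJ)/def2-SVP amounts to -23.7 kcal/mol, the 2-chlorophenyl member's to -27.6 kcal/mol; the 2-chlorophenyl member's reaction energy is the lower of the two, by 3.9 kcal/mol.

Subtracting the 3,5-difluorophenyl member's reaction energy from the 2-chlorophenyl member's gives the energy of a formal exchange: the 2-chlorophenyl member's reaction forwards, the 3,5-difluorophenyl member's backwards.

The shifts from B3LYP/def2-SVP to B3LYP-D3(BJ)/def2-SVP are -0.2 kcal/mol (the 3,5-difluorophenyl member) and -0.3 kcal/mol (the 2-chlorophenyl member); that takes the difference from -3.8 kcal/mol to -3.9 kcal/mol: a change of 0.1 kcal/mol.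

For 271 pairs from 249 reactions of the class, the median sizes are 0.5 kcal/mol for the shift of a reaction energy and 0.3 kcal/mol for the change of a difference; in eight pairs out of ten the change stays at 0.6 kcal/mol or less; a lower member can be named at B3LYP/def2-SVP in 202 pairs: at B3LYP-D3(BJ)/def2-SVP the same member is lower in 187, the other in none, and the call is too close in 15; that count includes this pair.

For a pair of the class that was not counted, estimate the difference at B3LYP-D3(BJ)/def2-SVP by the one at B3LYP/def2-SVP; eight times out of ten the two lie within 0.6 kcal/mol; of the 202 ranked pairs the ranking survives in 187; the 0.3 kcal/mol of a difference compares with 0.5 kcal/mol for a reaction energy on its own: larger, though not double; agreement between the two settings is counted; the accuracy of either level is a separate matter.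

For this pair the rule is off by 0.1 kcal/mol, a miss within the 0.6 kcal/mol that covers eight pairs in ten; the ranking is the same both times: the 2-chlorophenyl member lies lower at B3LYP/def2-SVP and at B3LYP-D3(BJ)/def2-SVP.

How often such an estimate holds was counted on some computed cases of the class; for further cases it may hold less often.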